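`O=[C:5](O)[OH:3].C/[CH:9]=[C:2](\C)N`

The ring in which the bonds change holds four reacting atoms at the saddle point, C2, C9, C5 and O3, and they belong to this reaction: `O=[C:5](O)[OH:3].C/[CH:9]=[C:2](\C)N>>C[C@@H:9]([C:5](=O)O)[C@@:2](C)(N)[OH:3]`. A class here gathers steps in which the same bonds change; in this step a carbon-carbon bond forms, a carbon-oxygen bond forms, a carbon-oxygen bond breaks and a carbon-carbon double bond becomes a single bond; its fellow members are steps that start from two molecules, from a public data set, recomputed here. Membership goes by the changing bonds and by which of them share an atom, not by what else the molecules bear; the largest member has 10 non-hydrogen atoms.

One molecule is carbonic acid. Its central carbon C5 carries one doubly bonded oxygen and two hydroxyl groups, and O3 is the oxygen of one of those hydroxyl groups. The other molecule is an enamine with a carbon-carbon double bond between C2 and C9. C2 carries a methyl group and an amino group, while C9 carries a methyl group and one hydrogen. The acid carbon C5 becomes attached to the enamine as C9-C5 forms. C5-O3 breaks, and the hydroxyl group of O3, with its hydrogen, passes to the other enamine carbon as C2-O3 forms. C2-C9 drops to a single bond. The product is one open-chain molecule. In it, C2 is a saturated carbon bearing the new hydroxyl group O3 beside its amino and methyl groups, and one carbon now holds both nitrogen and oxygen. C9 bears a carboxylic acid group, built on C5, beside its methyl group and hydrogen. C2 and C9 are both drawn as stereocentres with a set configuration.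

The two barriers are taken from the separated molecules; one level serves throughout, B3LYP-D3(BJ)/def2-SVP, for geometries and harmonic frequencies too; free energies are for ideal gases at 1 atm each, 298.15 K; in this class two molecules meet at the saddle point. To reach a free energy of activation the electronic barrier is corrected for zero-point energy, for thermal enthalpy and, through minus the temperature times its change, for entropy. +13.9 kcal/mol: that is the correction of this step, whose barrier is 27.8 kcal/mol in electronic energy and 41.7 kcal/mol in free energy. Taken alone the entropy term amounts to +14.2 kcal/mol; joining two freely moving molecules into one unit at the saddle point trades translation and rotation for vibration. 170 steps of the class are counted: their median correction is +12.6 kcal/mol, and four of five run from +9.8 kcal/mol to +14.2 kcal/mol; this step's correction lies inside that range. An estimate for a further step of the class: its electronic barrier and 12.6 kcal/mol on top, give or take 2.8 kcal/mol; at least four counted steps in five bear that out. 27.8 kcal/mol plus 12.6 kcal/mol makes 40.4 kcal/mol; computed: 41.7 kcal/mol; the gap, 1.3 kcal/mol, lies inside the margin.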